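The reaction as drawn is `CC(=O)[N-:3][N+:8](C)=[CH2:9].COB(OC)[C:1]#[CH:7]>>COB(OC)[C:1]1=[CH:7][N:3](C(C)=O)[N:8](C)[CH2:9]1`. In the first reactant, N3 carries an acetyl group and a negative formal charge, and it is bonded to N8. N8 carries a positive formal charge and a methyl group, and it is doubly bonded to the methylene carbon C9. In the second reactant, the two carbons of the triple bond differ in their substituents: C1 bears a boron atom with two methoxy groups, and C7 bears a hydrogen. Two bonds form, C9-C1 and N3-C7. C9-N8 drops to a single bond, and C1-C7 drops to a double bond. The product has a five-membered ring made of C1, C7, N3, N8 and C9, with the acetyl group still on N3, the methyl group still on N8 and the boron atom still on C1. Neither nitrogen in the product carries a formal charge.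

The step drawn here, read from left to right, is a 1,3-dipolar cycloaddition of an azomethine imine to an alkyne.

The saddle point and the minima on both sides were optimised at B3LYP-D3(BJ)/def2-SVP in the gas phase, and every other level in this discussion is a single point on those geometries. Three questions are open. What does going from the geometry's own level to each of the others do to the barrier? How high is the barrier at each level? What reaction energy does each level give?

The level here is B3LYP-D3(BJ)/def2-SVP in the gas phase and the kind of energy electronic energy, save where another is named; a barrier is measured from the separated molecules. In the calculation, with B3LYP-D3(BJ)/def2-SVP as the reference, M06-2X/6-31G(d)//B3LYP-D3(BJ)/def2-SVP gives a barrier, counted from the separated molecules, that is 2.7 kcal/mol higher, in electronic energy in the gas phase. Turning to the remaining single-point level, with B3LYP-D3(BJ)/def2-SVP as the reference, ωB97X-D/def2-SVP//B3LYP-D3(BJ)/def2-SVP gives a barrier, counted from the separated molecules, that is 2.6 kcal/mol higher, in electronic energy in the gas phase.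

As for the barriers themselves, keeping the structures of the saddle point and of the minima on both sides as B3LYP-D3(BJ)/def2-SVP gave them, the barrier in electronic energy above the separated molecules in the gas phase is 4.0 kcal/mol at B3LYP-D3(BJ)/def2-SVP, 6.7 kcal/mol at M06-2X/6-31G(d) and 6.6 kcal/mol at ωB97X-D/def2-SVP.

Now the two sides of the step, the ring against the separate reactants. The calculation arrives at a -63.3 kcal/mol reaction energy between the separate, relaxed molecules of the two sides, in electronic energy at B3LYP-D3(BJ)/def2-SVP in the gas phase. Next comes a -65.6 kcal/mol reaction energy between the separate, relaxed molecules of the two sides, in electronic energy at M06-2X/6-31G(d)//B3LYP-D3(BJ)/def2-SVP in the gas phase. The remaining single point yields a -69.9 kcal/mol reaction energy between the separate, relaxed molecules of the two sides, in electronic energy at ωB97X-D/def2-SVP//B3LYP-D3(BJ)/def2-SVP in the gas phase. Outside that comparison, ωB97M-V/def2-TZVP, which benchmarks usually find more accurate, gives this step a barrier of 9.1 kcal/mol and a reaction energy of -61.3 kcal/mol on the same geometries.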